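Let us start with what is drawn. In `Clc1cccc([C:6](/[CH:9]=[CH:1]\[CH:7]=[CH2:5])=[O:8])c1` the carbonyl carbon C6 carries the chlorophenyl ring, with the chlorine in the meta position, and the carbonyl oxygen O8. From C6 a chain of four carbons runs out through C9, C1 and C7 to the unsubstituted methylene end C5, and the double bond between C9 and C1 is drawn cis. In `Clc1cccc([C:6]2=[CH:9][CH:1]=[CH:7][CH2:5][O:8]2)c1` the new bond C5-O8 forms, so a ring closes, and the double bonds each move along by one position.

What would one expect without any numbers? The forecaster pictured a pericyclic ring closure in a single event. It reasoned that the lowest conformer of the reactant would need its single bonds twisted into a reactive shape, and that this cost would be folded into the barrier. The unsubstituted end C5 should meet no hindrance on its way to oxygen. The forecaster thought the aryl group would stay conjugated on both sides, and that the chlorine would be a spectator. It argued that a polarised carbonyl oxygen should be a good nucleophilic terminus, so the climb should be easier than for an all-carbon triene. For the reaction energy, the forecaster judged that the new sigma bond would largely compensate the lost carbonyl, so the closure should release some energy.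

Now we need a convention: what follows is electronic energy at ωB97M-V/def2-TZVP on geometries from B3LYP-D3(BJ)/def2-SVP in the gas phase wherever nothing else is named, with each barrier counted from the reactant at its lowest located minimum. For the closure we then write down a 22.4 kcal/mol barrier in electronic energy above the reactant at its lowest located minimum at ωB97M-V/def2-TZVP//B3LYP-D3(BJ)/def2-SVP in the gas phase. On the height of that climb, the blind forecast of 22.0 kcal/mol for the barrier in electronic energy above the reactant at its lowest located minimum at ωB97M-V/def2-TZVP//B3LYP-D3(BJ)/def2-SVP in the gas phase was 0.4 kcal/mol too low, which counts as a hit. The blind forecast of -4.0 kcal/mol for the reaction energy in electronic energy between the separate, relaxed molecules of the two sides at ωB97M-V/def2-TZVP//B3LYP-D3(BJ)/def2-SVP in the gas phase was 0.9 kcal/mol too low, which counts as a hit.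

Next we walk through the kinds of energy. With the vibrations in their ground state, going from electronic energy to electronic energy with zero-point energy at B3LYP-D3(BJ)/def2-SVP in the gas phase moves the barrier, counted from the reactant at its lowest located minimum, by 0.2 kcal/mol, which counts as about the same. The enthalpy of activation is the difference in heat content, thermal terms included, between the saddle point and the starting minimum. The calculation puts it as a 21.4 kcal/mol barrier in enthalpy above the reactant at its lowest located minimum at ωB97M-V/def2-TZVP//B3LYP-D3(BJ)/def2-SVP in the gas phase. Moving on, going from electronic energy to free energy (harmonic, 1 atm) at B3LYP-D3(BJ)/def2-SVP in the gas phase raises the barrier, counted from the reactant at its lowest located minimum, by 1.2 kcal/mol. Treating the soft vibrations differently, we get a 23.2 kcal/mol barrier in free energy (low modes after Grimme, 1 atm) above the reactant at its lowest located minimum at ωB97M-V/def2-TZVP//B3LYP-D3(BJ)/def2-SVP in the gas phase. With the other standard state, we have a 23.6 kcal/mol barrier in free energy (harmonic, 1 M) above the reactant at its lowest located minimum at ωB97M-V/def2-TZVP//B3LYP-D3(BJ)/def2-SVP in the gas phase.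

Finally, the starting point of the count. Beginning where the path itself begins, the same saddle point stands as a 17.3 kcal/mol barrier in electronic energy above the minimum at the reactant end of the path at ωB97M-V/def2-TZVP//B3LYP-D3(BJ)/def2-SVP in the gas phase.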